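`C/[C:1]([OH:5])=[C:6](\N)[CH:4]=O`

Which bonds among C1, C6, C4 and O5 have to be made and broken in `C/[C:1]([OH:5])=[C:6](\N)[CH:4]=O>>C[C:1]#[C:6]N.O=[CH:4][OH:5]`? The steps of one class all share one pattern of changing bonds between the same elements; in this step a carbon-oxygen bond forms, a carbon-carbon bond breaks, a carbon-oxygen bond breaks and a carbon-carbon double bond becomes a triple bond; the members are steps that start from one molecule, taken from a public data set and computed anew. Of a structure only the changing bonds, and which of them have an atom in common, decide on membership; 10 non-hydrogen atoms is the largest member's size.

What is the single reactant? It is a chain of four carbons, both an enol and an aldehyde, with its double bond between C1 and C6. C1 bears a methyl group and the hydroxyl group of O5. C6 bears an amino group and the formyl carbon C4, which carries a hydrogen and a doubly bonded oxygen. As drawn, the hydroxyl and formyl groups stand on one side of the double bond, the methyl and amino groups on the other.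

What has to happen at these atoms? The hydroxyl group passes from C1 to C4: C1-O5 breaks and C4-O5 forms. C6-C4 breaks as well, which parts the formyl carbon from the chain. At the saddle point, C1, C6, C4 and O5 make up the ring of four atoms.

What is new in the products? Two molecules emerge. In the first, a propyne, C1 and C6 share a triple bond, with the methyl group on C1 and the amino group on C6. The second is formic acid, where C4 now bears O5 as its hydroxyl group.

On geometries from B3LYP-D3(BJ)/def2-SVP throughout: electronic energies in the gas phase, with barriers from the minimum at the reactant end of the path. -2.9 kcal/mol: by so much this step's barrier moves from M06-2X/def2-TZVP, 81.1 kcal/mol, to ωB97M-V/def2-TZVP, 78.2 kcal/mol. Among the 87 steps of its class computed alike the median move is -2.3 kcal/mol; between -3.5 kcal/mol and -1.5 kcal/mol lie eight of ten: this step lies inside that span. For a next step of this class computed alike, add the class's median to its barrier at M06-2X/def2-TZVP and allow 1.2 kcal/mol either way for the barrier at ωB97M-V/def2-TZVP: it held in eight of ten or more of these steps. Taken as it is, this step's barrier at M06-2X/def2-TZVP misses the one at ωB97M-V/def2-TZVP by 2.9 kcal/mol; once the median is added the distance is 0.6 kcal/mol (the sum: 78.8 kcal/mol): within the allowance. This step belongs to the 87 steps counted.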